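Two bonds have to be made in `CC(C)[N-:9]/[N+:7](C)=[N:8]/C.CC(=O)[C:2]#[CH:3]>>CC(=O)[C:2]1=[CH:3][N:8](C)[N:7](C)[N:9]1C(C)C`: N8-C3 and N9-C2. No bond has to be broken outright. What gives way is bond multiplicity: N8-N7 drops to a single bond and C3-C2 drops to a double bond.

The structures show where these changes fall. The partner `C/[N:8]=[N+:7](\C)[N-:9]C(C)C` is a chain of three nitrogens, with N7 in the centre and N8 and N9 at its ends. N9 carries the isopropyl group and the formal negative charge. N7 carries a methyl group and the formal positive charge. N8 carries the other methyl group and is joined to N7 by a double bond, whereas N7-N9 is drawn as a single bond on both sides of the arrow. The partner `[CH:3]#[C:2]C(C)=O` has a terminal triple bond, C3-C2: C3 bears one hydrogen and C2 bears the acetyl group.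

The two ends of the nitrogen chain are thus the atoms that take new bonds, and the two carbons of the triple bond are the atoms that receive them. N7 takes no new bond and stays in its place between N8 and N9. The pairing as drawn puts N9, with its isopropyl group, on C2, the carbon with the acetyl group, and it puts N8, with its methyl group, on C3, the carbon with the hydrogen.

The result is `CC(=O)[C:2]1=[CH:3][N:8](C)[N:7](C)[N:9]1C(C)C`, a five-membered ring that runs from C2 through N9, N7 and N8 to C3 and back to C2. Three nitrogens stand in a row in this ring, and two carbons complete it. The product is drawn with no formal charge on any atom, and each of its three nitrogens has three single bonds. The carbonyl group of the acetyl substituent takes part in none of these changes as drawn.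

At the saddle point the reacting atoms form a ring of five atoms. How high does that saddle point stand?

Each number in a solvent rests on single points at the gas-phase geometries, in electronic energy at B3LYP-D3(BJ)/def2-SVP, and is set against the gas phase; the barrier is counted from the complex of the two partners; up to 0.5 kcal/mol counts as about the same. For this step the calculation finds a barrier of 12.3 kcal/mol in the gas phase. In the conductor-like model acetonitrile lowers the barrier by 1.4 kcal/mol and toluene lowers it by 0.6 kcal/mol. In SMD acetonitrile lowers the barrier by 1.4 kcal/mol and toluene lowers it by 0.9 kcal/mol. Which of the two continuum models is used, the conductor-like one or SMD, moves the barrier by no more than 0.5 kcal/mol for either solvent. By charge is meant the IAO charge. The labelled atoms are N7, N8 and N9 of the nitrogen chain and C2 and C3 of the triple bond; N8-C3 and N9-C2 form, N8-N7 drops to a single bond and C3-C2 drops to a double bond. At the transition state the labelled atoms bear 0.20 e less charge, signs aside, than at the reactant end of the path. In every 100 steps computed alike whose labelled atoms bear over 0.10 e less charge, signs aside, at the transition state, acetonitrile in the conductor-like model lowers the barrier in 31, raises it in 34 and leaves it about the same in 35: this step belongs to the 31 with the lower barrier; in SMD acetonitrile lowers this step's barrier.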